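`Fc1cc(F)cc([B:3](c2cc(F)cc(F)c2)[CH2:4][C:2]#[N:1])c1`

B3-C4 has to break and B3-N1 has to form in `Fc1cc(F)cc([B:3](c2cc(F)cc(F)c2)[CH2:4][C:2]#[N:1])c1>>Fc1cc(F)cc([B:3](c2cc(F)cc(F)c2)[N:1]=[C:2]=[CH2:4])c1`. Let us read the drawing from the left. Boron B3 carries two difluorophenyl rings and sits on the methylene carbon C4, and C4 holds the cyano group, with C2 triple-bonded to N1. On the right, B3 sits on N1, and N1, C2 and C4 form a chain of two double bonds with a methylene end. C4-C2 rises to a double bond, and C2-N1 goes from triple to double as drawn.

As drawn, from left to right, this step is a 1,3 shift of boron from carbon to nitrogen in alpha-boryl nitriles.

Nothing on our board carries an energy yet, and one saddle point can be quoted with several numbers. What do we mean when we write down its barrier? From which minimum do we count? How far does the number move when we change the level of theory, and how far when we change the surroundings?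

We fix our convention now: the level is ωB97M-V/def2-TZVP//B3LYP-D3(BJ)/def2-SVP in the gas phase and the energies are given in electronic energy, unless something else is named; a barrier is counted from the reactant at its lowest located minimum. One molecule goes in, and we have only one reactant to start from. The calculation places the saddle point at a barrier of 25.0 kcal/mol in electronic energy above the reactant at its lowest located minimum at ωB97M-V/def2-TZVP//B3LYP-D3(BJ)/def2-SVP in the gas phase. The minimum at the reactant end of the path is a starting point of its own. Counting from that minimum, we write a barrier of 25.0 kcal/mol in electronic energy above the minimum at the reactant end of the path at ωB97M-V/def2-TZVP//B3LYP-D3(BJ)/def2-SVP in the gas phase.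

Now the level of theory. Keeping the structures of the saddle point and of the minima on both sides as B3LYP-D3(BJ)/def2-SVP gave them, the barrier in electronic energy above the reactant at its lowest located minimum in the gas phase is 26.4 kcal/mol at B3LYP-D3(BJ)/def2-SVP, 28.4 kcal/mol at B3LYP/6-31G(d), 23.6 kcal/mol at PBE0-D3(BJ)/def2-TZVP and 25.0 kcal/mol at ωB97M-V/def2-TZVP.

We set the other levels against the one that made the geometries. On one side of the board, in electronic energy in the gas phase, the change from B3LYP-D3(BJ)/def2-SVP to B3LYP/6-31G(d)//B3LYP-D3(BJ)/def2-SVP raises the barrier, counted from the reactant at its lowest located minimum, by 2.0 kcal/mol. Alongside it, in electronic energy in the gas phase, the change from B3LYP-D3(BJ)/def2-SVP to PBE0-D3(BJ)/def2-TZVP//B3LYP-D3(BJ)/def2-SVP lowers the barrier, counted from the reactant at its lowest located minimum, by 2.8 kcal/mol.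

Four continuum treatments remain, two for each of two solvents. We take the solvents one at a time. For the first, going from the gas phase to a conductor-like polarizable continuum model of acetonitrile at B3LYP-D3(BJ)/def2-SVP, in electronic energy, raises the barrier, counted from the reactant at its lowest located minimum, by 2.3 kcal/mol. Its second model tells us that going from the gas phase to the SMD (solvation model based on density) continuum model of acetonitrile at B3LYP-D3(BJ)/def2-SVP, in electronic energy, raises the barrier, counted from the reactant at its lowest located minimum, by 2.2 kcal/mol. For the other solvent, going from the gas phase to a conductor-like polarizable continuum model of toluene at B3LYP-D3(BJ)/def2-SVP, in electronic energy, raises the barrier, counted from the reactant at its lowest located minimum, by 1.2 kcal/mol. With its second model, going from the gas phase to the SMD (solvation model based on density) continuum model of toluene at B3LYP-D3(BJ)/def2-SVP, in electronic energy, moves the barrier, counted from the reactant at its lowest located minimum, by 0.6 kcal/mol, which counts as about the same.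

Where does the step lead, once boron sits on N1? The path closes with a reaction energy in electronic energy between the minima at the two ends of the path at B3LYP-D3(BJ)/def2-SVP in the gas phase that comes to -8.6 kcal/mol. We also write down a reaction energy in electronic energy between the minima at the two ends of the path at ωB97M-V/def2-TZVP//B3LYP-D3(BJ)/def2-SVP in the gas phase that comes to -1.9 kcal/mol.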